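Bonds to make, straight from the drawing `C/[N:3]=[N+:2](\C)[N-:5]C(=O)C(F)(F)F.N#CC[C:4]#[CH:8]>>C[N:3]1[N:2](C)[N:5](C(=O)C(F)(F)F)[CH:8]=[C:4]1CC#N`: N3-C4 and N5-C8 form, and no bond breaks outright. The step drawn here, read from left to right, is a 1,3-dipolar cycloaddition of an azimine to an alkyne. Two drawn bonds change order: N3-N2 drops to a single bond, and C4-C8 drops from a triple bond to a double bond.

Now the two molecules. The azimine is a chain of three nitrogens, N3, N2 and N5. N3 is one end: it carries a methyl group and has the double bond to N2. N2 is the middle atom: it carries a second methyl group and the positive formal charge. N5 is the other end: it is joined to N2 by a single bond, carries the negative formal charge, and bears a trifluoroacetyl group. The alkyne is a four-carbon nitrile. C8 is its terminal carbon and carries the hydrogen. C4 is the inner alkyne carbon and carries a methylene group, and that methylene carries the cyano group. The cyano group and the carbonyl of the trifluoroacetyl group have no bond that changes in this step.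

The pairing runs end to end: N3, the methyl end of the azimine, bonds to C4, the substituted alkyne carbon, and N5, the acylated end, bonds to C8, the carbon with the hydrogen. What is new in `C[N:3]1[C:4](CC#N)=[CH:8][N:5](C(=O)C(F)(F)F)[N:2]1C` is a five-membered ring of three nitrogens and two carbons, closed by N3-C4 and N5-C8. The formal charges of the azimine are gone from it.

Geometries from B3LYP-D3(BJ)/def2-SVP; on them electronic energies in the gas phase, barriers from the separated molecules. From B3LYP-D3(BJ)/def2-SVP to ωB97M-V/def2-TZVP this step's barrier goes from 4.6 kcal/mol to 10.8 kcal/mol: by +6.2 kcal/mol. In its class, 255 steps computed alike, the same change comes to +6.0 kcal/mol in the median and to between +3.8 kcal/mol and +7.3 kcal/mol in eight of ten: this step lies inside that span. For a next step of this class computed alike: add the class's median to the barrier at B3LYP-D3(BJ)/def2-SVP and allow for 2.2 kcal/mol: so near the sum came to the barrier at ωB97M-V/def2-TZVP in eight of ten or more of these steps. For this step too the sum came within the allowance: 10.6 kcal/mol, 0.2 kcal/mol from its barrier at ωB97M-V/def2-TZVP.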